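Which bonds are made and which are changed in the step `C=CC[N+:9](=[CH2:5])[O-:7].FC(F)(F)[C:2]#[C:6]C(F)(F)F>>C=CC[N:9]1[CH2:5][C:2](C(F)(F)F)=[C:6](C(F)(F)F)[O:7]1`, and what stands at the reacting atoms on each side?

Two bonds have to be made, C5-C2 and O7-C6, and each of the multiple bonds C5-N9 and C2-C6 gives up one bond while its two atoms stay joined.

The step drawn here, read from left to right, is a 1,3-dipolar cycloaddition of a nitrone to an alkyne.

On the left stands the nitrone `C=CC[N+:9](=[CH2:5])[O-:7]`. Its methylene carbon C5 bears two hydrogens and is doubly bonded to N9. N9 carries the allyl group and a formal positive charge, and O7, singly bonded to N9, carries a formal negative charge. Its partner `FC(F)(F)[C:2]#[C:6]C(F)(F)F` is a symmetrical alkyne: C2 and C6 are joined by a triple bond, and each of them bears one trifluoromethyl group.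

On the right stands a single molecule, `C=CC[N:9]1[CH2:5][C:2](C(F)(F)F)=[C:6](C(F)(F)F)[O:7]1`, with a five-membered ring that runs N9, C5, C2, C6, O7 and back to N9. C5 is a ring methylene between N9 and C2. C2 and C6 are the two ring carbons of the one double bond in the ring, and the trifluoromethyl groups stand on these two carbons, which makes the ring double bond fully substituted. O7 is bonded to two ring atoms, N9 and C6. N9 is bonded to three atoms, O7, C5 and the first carbon of the allyl group. Neither N9 nor O7 carries a formal charge on this side.

The comparison is of electronic energies in the gas phase; the geometries come from B3LYP-D3(BJ)/def2-SVP and stay the same at both levels; reaction energies are differences between the separate, relaxed molecules of the two sides.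

From M06-2X/def2-TZVP to ωB97M-V/def2-TZVP this step's reaction energy goes from -58.0 kcal/mol to -60.0 kcal/mol: a shift of -2.0 kcal/mol.

Over 416 counted steps of this class, shifts run from -3.7 kcal/mol to -1.9 kcal/mol in eight cases of ten, with a median of -2.8 kcal/mol; this step, one of those counted, lies inside that span.

On a further step of the class, take 2.8 kcal/mol off the value at M06-2X/def2-TZVP, and the result estimates its reaction energy at ωB97M-V/def2-TZVP, usually to within 0.9 kcal/mol (how far the span above reaches from its median); it is the shift's spread that the margin measures: how near either level comes to the true value is another matter.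

Applied to this step, the rule turns -58.0 kcal/mol into -60.8 kcal/mol (less 2.8 kcal/mol); the value computed at ωB97M-V/def2-TZVP is -60.0 kcal/mol, 0.8 kcal/mol away, inside the margin.

How often such an estimate holds was counted on some computed cases of the class; for further cases it may hold less often.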